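`C[CH:5]=[N+:8]=[N-:7].c1cncc(C[C:2]#[CH:1])c1>>C[C@@H:5]1[N:8]=[N:7][CH:1]=[C:2]1Cc1cccnc1`

`[CH2:5]=[N+:8]=[N-:7].c1cncc(C[C:2]#[CH:1])c1>>c1cncc(C[C:2]2=[CH:1][N:7]=[N:8][CH2:5]2)c1`

As drawn, from left to right, either reaction is a 1,3-dipolar cycloaddition of a diazo compound to an alkyne.

One change separates the two drawings: C5, the diazo carbon, carries a methyl group in the methyl member and a hydrogen in that spot in the hydrogen member. The group sits directly on an atom that gains a bond. The diazo compound is diazoethane in the methyl member and diazomethane in the hydrogen member; each has the chain C5, N8, N7, with the formal plus charge on N8 and the formal minus charge on N7. The partner is the same molecule in both: a terminal alkyne with C1 as the end carbon, still holding its hydrogen, and C2 as the inner carbon, tied through a methylene link to the beta position of a pyridine ring. Two bonds form: C5-C2 and N7-C1. Nothing breaks outright as drawn. C5-N8 drops to a single bond, and C2-C1 is drawn triple on the left and double on the right. The pyridine ring and its methylene link stay as drawn. Each product is a five-membered ring of C5, N8, N7, C1 and C2, with double bonds between N8 and N7 and between C1 and C2. In the methyl member's product C5 is a stereocentre bearing the methyl group; in the hydrogen member's product C5 is a ring methylene.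

Both members' barriers are counted from the separated molecules; all barriers here are electronic energies in the gas phase; the geometries come from B3LYP-D3(BJ)/def2-SVP for both levels; gaps of 1.0 kcal/mol or less are left uncalled. The methyl member comes to a barrier of 18.4 kcal/mol at B3LYP/def2-SVP, the hydrogen member to one of 18.7 kcal/mol, a gap of 0.3 kcal/mol: too close to call. For the methyl member the barrier at B3LYP-D3(BJ)/def2-SVP is 10.2 kcal/mol, for the hydrogen member it is 12.4 kcal/mol, a gap of 2.2 kcal/mol with the methyl member as the lower. The change from B3LYP/def2-SVP to B3LYP-D3(BJ)/def2-SVP moves the methyl member's barrier by -8.2 kcal/mol and the hydrogen member's by -6.3 kcal/mol; the gap, the hydrogen member's barrier less the methyl member's, goes from +0.3 kcal/mol to +2.2 kcal/mol: a move of 1.9 kcal/mol. Over 327 counted pairs, made of 313 reactions of this class, a gap moves by 0.7 kcal/mol in the median where a barrier moves by 6.9 kcal/mol (sizes alone), and by 1.8 kcal/mol or less in eight pairs of ten; where the gap is called at B3LYP/def2-SVP, in 238 pairs, the order holds at B3LYP-D3(BJ)/def2-SVP in 184, turns in 11 and is too close to call in 43; this pair is one of those counted. If a further pair of this class is in question, the gap at B3LYP/def2-SVP carries over to B3LYP-D3(BJ)/def2-SVP as it is, within 1.8 kcal/mol in eight cases of ten; a barrier by itself moves by 6.9 kcal/mol in the median, at least twice as far as a gap (0.7 kcal/mol); these numbers leave aside how near either level comes to the truth. Worked on this pair: a move of 1.9 kcal/mol, beyond the 1.8 kcal/mol that eight of ten keep; and an order that cannot be called at B3LYP/def2-SVP is called at B3LYP-D3(BJ)/def2-SVP: the lower barrier is the methyl member's.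

How often such an estimate holds was counted on some computed cases of the class; for further cases it may hold less often.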